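Bonds to make and break, labels as drawn: `C[N+:7](=[CH2:2])[N-:5]C(=O)C(F)(F)F.CC[C:3](C)=[CH2:6]>>CC[C@:3]1(C)[CH2:2][N:7](C)[N:5](C(=O)C(F)(F)F)[CH2:6]1`. As drawn, from left to right, this step is a 1,3-dipolar cycloaddition of an azomethine imine to an alkene. C2-C3 is one new bond and N5-C6 the other, while C2-N7 drops to a single bond and C3-C6 drops to a single bond. The azomethine imine `[CH2:2]=[N+:7](C)[N-:5]C(=O)C(F)(F)F` has a chain of three reacting atoms: C2 is a methylene end, double-bonded to N7, and N7 is single-bonded to N5. N7 carries the positive formal charge and a methyl group. N5 carries the negative formal charge and a trifluoroacetyl group, attached through the carbonyl carbon, and that carbonyl carbon bears the trifluoromethyl group. The alkene `[CH2:6]=[C:3](C)CC` is terminal: C6 is its methylene end, and C3, at the other end of the double bond, bears a methyl group and an ethyl group. In the product `CC[C@:3]1(C)[CH2:2][N:7](C)[N:5](C(=O)C(F)(F)F)[CH2:6]1`, a saturated ring of five atoms runs from C3 through C2, N7, N5 and C6 back to C3, with the two nitrogens adjacent. Both nitrogens are drawn neutral there: N7 has three single bonds, to C2, N5 and its methyl group, and N5 has three single bonds, to N7, C6 and the carbonyl carbon. C3 has four carbon neighbours, namely C2, C6, the methyl carbon and the ethyl group's methylene carbon, and it is drawn with one defined configuration. Every structure stays as optimised in the gas phase; a solvent model changes the energy alone; the zero of every barrier is the separated molecules; the barriers told here are electronic energies, all at B3LYP-D3(BJ)/def2-SVP. This step's barrier is 8.2 kcal/mol in the gas phase and 11.0 kcal/mol in a conductor-like polarizable continuum model of acetonitrile, a shift of +2.8 kcal/mol with the change of medium. In the class as counted, 221 steps, the shifts centre on a median of +3.0 kcal/mol, with eight of ten inside +1.4 kcal/mol to +5.1 kcal/mol; this step is one of the counted; it lies within that span. If a further step of this class is in question, add 3.0 kcal/mol to its barrier in the gas phase to estimate the one in the conductor-like model of acetonitrile, plus or minus 2.1 kcal/mol (so far does the span reach from its median); the margin takes up the spread of the shift: how near a continuum model comes to a real solvent is another matter; more than half of the median shift is margin here (2.1 kcal/mol of 3.0 kcal/mol): the direction carries to a further step, the size much less so. Worked through for this step, 8.2 kcal/mol plus 3.0 kcal/mol equals 11.2 kcal/mol; computed in the conductor-like model of acetonitrile, the barrier is 11.0 kcal/mol, and that leaves 0.2 kcal/mol, inside the margin; the barrier in the gas phase, left as it is, lies 2.8 kcal/mol from the value computed in the conductor-like model of acetonitrile.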